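I begin with the frontier orbitals of the two molecules in this drawing: `C=C[C:8]#[N+:4][O-:6].c1coc([CH:2]=[O:7])n1>>C=C[C:8]1=[N:4][O:6][C@@H:2](c2ncco2)[O:7]1`. Partner A is `C=C[C:8]#[N+:4][O-:6]`, which bears N4, O6 and C8, and partner B is `[O:7]=[CH:2]c1ncco1`, which bears C2 and O7. Partner A has the HOMO of partner A at -6.8 eV at B3LYP-D3(BJ)/def2-SVP and the LUMO of partner A at -1.6 eV at B3LYP-D3(BJ)/def2-SVP. Partner B has the HOMO of partner B at -7.5 eV at B3LYP-D3(BJ)/def2-SVP and the LUMO of partner B at -2.3 eV at B3LYP-D3(BJ)/def2-SVP. I can pair these orbitals in two ways. Which pairing has the narrower gap? The gap from the HOMO of partner A to the LUMO of partner B at B3LYP-D3(BJ)/def2-SVP, 4.4 eV, is smaller than the gap from the HOMO of partner B to the LUMO of partner A at B3LYP-D3(BJ)/def2-SVP, 6.0 eV. I keep that in mind and turn to the atoms.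

Partner A carries a vinyl group on C8. C8 is triple-bonded to N4, N4 bears the positive charge and O6 bears the negative one. In partner B, C2 is the aldehyde carbon. It is double-bonded to O7 and joined to a ring of five atoms that holds one oxygen and one nitrogen. The step drawn here, read from left to right, is a 1,3-dipolar cycloaddition of a nitrile oxide to a carbonyl group. Two bonds form: C8-O7 and O6-C2. The product holds a ring of five atoms: C8, N4, O6, C2 and O7. In the drawing, C8-N4 goes from triple to double. O7-C2 drops to a single bond. That leaves me four questions. How far have the new bonds come at the saddle point? Which way has charge moved? How high is the climb? Where does the step end?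

I go to the saddle point now, where the reacting atoms form a ring of five atoms. It has a single imaginary frequency of 432i cm-1. The optimised structure shows 1.92 Å for C8-O7 and 2.16 Å for O6-C2 at the transition state. For scale, the path ends with a C8-O7 distance of 1.37 Å at the product end of the path and an O6-C2 distance of 1.43 Å. Distances alone leave me short of a measure of bonding, so I fix one: charges are IAO charges and bond orders are Wiberg bond orders in the IAO basis, at B3LYP-D3(BJ)/def2-SVP. The forming bonds carry a bond order of 0.34 for C8-O7 at the transition state and a bond order of 0.28 for O6-C2. The drawn multiple bonds carry a bond order of 2.06 for C8-N4 and a bond order of 1.53 for O7-C2. On average the two forming bonds stand at 31% of their change in bond order. C8-O7 and O6-C2 are about equally far along at the transition state. The saddle point is early, and the path has a single stage.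

Next, the charge. Partner A has given up 0.08 e of charge at the transition state, and partner B has taken up 0.08 e of charge at the transition state.

Now the height. I settle the convention before I quote anything: barriers are counted from the complex of the two partners; unless something else is named they are given in electronic energy, in the gas phase, at ωB97M-V/def2-TZVP//B3LYP-D3(BJ)/def2-SVP. The step costs a barrier of 16.6 kcal/mol in electronic energy above the complex of the two partners at ωB97M-V/def2-TZVP//B3LYP-D3(BJ)/def2-SVP in the gas phase. What does it take to bend each partner into shape? The electronic distortion energy of partner A at B3LYP-D3(BJ)/def2-SVP in the gas phase, 24.3 kcal/mol, is larger than that of partner B, 5.7 kcal/mol. I balance that against the attraction between the partners. The 24.3 kcal/mol of electronic energy to distort partner A, the 5.7 kcal/mol of electronic energy to distort partner B and the electronic interaction energy of -22.2 kcal/mol between them add up to the barrier of 7.8 kcal/mol in electronic energy above the separated molecules at B3LYP-D3(BJ)/def2-SVP in the gas phase.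

One question remains, and I answer it with the product. The path closes with a reaction energy of -32.4 kcal/mol in electronic energy between the minima at the two ends of the path at ωB97M-V/def2-TZVP//B3LYP-D3(BJ)/def2-SVP in the gas phase.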